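The question: in `C[C@H]1C[C@@:6]2(O)[CH2:4][C@@H:5]12>>C[C@H]1C[C:6](O)=[CH:4][CH2:5]1`, with C5-H4 to be made and C4-H4 and C6-C5 to be broken, what barrier does the step have, and where does that barrier stand among the steps of its class?

A carbon-hydrogen bond forms, a carbon-carbon bond breaks, a carbon-hydrogen bond breaks and a carbon-carbon single bond becomes a double bond: this pattern the step shares with the other members of its class, steps that start from one molecule, all from two public data sets, all recomputed alike. The sorting looks at the changing bonds and at which of them share an atom, at nothing beyond in the molecule; the members hold up to 10 non-hydrogen atoms.

The reactant is a bicyclic alcohol with five ring carbons. Its three-membered ring holds C4, C5 and C6. Its four-membered ring holds C5, C6 and two other carbons, a methylene carbon and a carbon that bears the methyl group. The two rings share the bond C6-C5. C6 is a bridgehead that bears the hydroxyl group and is bonded to the methylene carbon of the four-membered ring. C5, the other bridgehead, bears one hydrogen and is bonded to the carbon with the methyl group. C4 is a methylene carbon, and H4 is one of its two hydrogens. In the step, H4 passes from C4 to C5 and C6-C5 breaks. The product is an enol with a five-membered ring: C6-C4 is the new double bond, C6 bears the hydroxyl group on that bond, C4 now bears one hydrogen, and C5 is now a methylene carbon.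

The geometries come from B3LYP-D3(BJ)/def2-SVP; the barriers, electronic energies in the gas phase, count from the minimum at the reactant end of the path. This step's barrier reads 64.5 kcal/mol at B3LYP/def2-SVP and 63.9 kcal/mol at B3LYP-D3(BJ)/def2-SVP, a move by -0.6 kcal/mol. In its class, 309 steps computed alike, the same change comes to -0.2 kcal/mol in the median and to between -0.6 kcal/mol and +0.3 kcal/mol in eight of ten: this step lies at the lower edge of that span. In the median the class hardly moves, by -0.2 kcal/mol: what matters is the allowance; take the barrier at B3LYP/def2-SVP of a next step computed alike and add the median of its class; the barrier at B3LYP-D3(BJ)/def2-SVP should lie within 0.5 kcal/mol of that: it held in eight of ten or more of these steps. On this step itself the barrier at B3LYP/def2-SVP lies 0.6 kcal/mol from the one at B3LYP-D3(BJ)/def2-SVP; the median added brings it to 64.3 kcal/mol, 0.4 kcal/mol away: within the allowance. This step is one of the 309 steps counted.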